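`C[C:1]1=[CH:3][CH2:2][S:7](=O)(=O)[CH2:10][CH:6]=[C:8]1C>>C/[C:1]([CH:3]=[CH2:2])=[C:8](\C)[CH:6]=[CH2:10].O=[S:7]=O`

`C[C:1]1=[CH:3][CH2:2][S:7](=O)(=O)[CH2:10][CH:6]=[C:8]1C#N>>C/[C:1]([CH:3]=[CH2:2])=[C:8](\C#N)[CH:6]=[CH2:10].O=[S:7]=O`

Read from left to right, both reactions drawn here are of one class: each is a cheletropic loss of sulfur dioxide from a 2,7-dihydrothiepine 1,1-dioxide to a hexa-1,3,5-triene whose middle double bond is cis along the chain.

A single group separates the two structures: on C8 the methyl member carries a methyl group and the cyano member a cyano group, and the remainder of the drawing is common to both. Each reactant is a seven-membered ring of six carbon atoms and one sulfur atom, and that sulfur atom bears two oxygen atoms. Read round the ring, S7 is bonded to the methylene carbon C2, C2 to C3, C3 by a double bond to C1, C1 to C8, C8 by a double bond to C6, C6 to the methylene carbon C10, and C10 back to S7; C1 bears a methyl group in both members. The two bonds that break are C2-S7 and C10-S7, and no bond forms between atoms that were apart. C2-C3 rises to a double bond, C6-C10 rises to a double bond and C1-C8 rises to a double bond; C3-C1 drops to a single bond and C8-C6 drops to a single bond. The changed group stands on C8, which belongs to neither breaking bond: C8 is next to C6, and C6 is bonded to C10. The products are sulfur dioxide, which holds S7, and the open-chain triene running C2, C3, C1, C8, C6, C10.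

No structure is optimised anew for the other kind of energy: geometries and harmonic frequencies are those of B3LYP-D3(BJ)/def2-SVP; the level and the medium stay the same throughout: B3LYP-D3(BJ)/def2-SVP, in the gas phase; both members' barriers are counted from the reactant at its lowest located minimum; at 1.0 kcal/mol or less a gap counts as too close to call; a free energy here means 298.15 K and an ideal gas at 1 atm for every molecule.

In electronic energy the calculation gives 23.0 kcal/mol for the methyl member and 21.3 kcal/mol for the cyano member, a gap of 1.7 kcal/mol with the cyano member as the lower.

For the methyl member the barrier in free energy is 18.0 kcal/mol, for the cyano member it is 16.4 kcal/mol: the two lie 1.6 kcal/mol apart, and the cyano member has the lower barrier.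

The change from electronic energy to free energy moves the methyl member's barrier by -5.0 kcal/mol and the cyano member's by -4.9 kcal/mol; the gap, the cyano member's barrier less the methyl member's, goes from -1.7 kcal/mol to -1.6 kcal/mol: a move of 0.1 kcal/mol.

Across 128 counted pairs of 92 reactions in this class, by size, the median move is 4.3 kcal/mol for a barrier and 0.4 kcal/mol for a gap, and eight gaps of ten move by 0.8 kcal/mol or less; 67 of the pairs have a gap that is called in electronic energy: in free energy the order is kept in 53 of these, turned round in none and too close to call in 14; this pair is among those counted.

For a further pair of this class, the gap in free energy is estimated as the gap in electronic energy, plus or minus 0.8 kcal/mol in eight cases of ten; the barriers themselves move at least twice as far: 4.3 kcal/mol in the median against 0.4 kcal/mol; how true the harmonic treatment is lies outside these numbers.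

Worked on this pair: a move of 0.1 kcal/mol, within the 0.8 kcal/mol that eight of ten keep; the cyano member has the lower barrier in electronic energy and in free energy alike: the order holds.

How often such an estimate holds was counted on some computed cases of the class; for further cases it may hold less often.

Outside that comparison, on the same geometries, the more reliable ωB97M-V/def2-TZVP gives electronic barriers of 40.3 kcal/mol for the methyl member and 37.7 kcal/mol for the cyano member.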